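`CCC[C@:1]1(c2ccccc2)[CH2:8][C:9](=O)[O:5]1`

Which bonds have to be made and broken among C1, C8, C9 and O5 in `CCC[C@:1]1(c2ccccc2)[CH2:8][C:9](=O)[O:5]1>>CCC[C:1](c1ccccc1)=[CH2:8].O=[C:9]=[O:5]`? As drawn, from left to right, this step is a loss of carbon dioxide from a beta-lactone ([2+2] cycloreversion to an alkene).

C8-C9 and C1-O5 are the two bonds that break, and both lie in the ring of the reactant. No atom pair that stands apart in the reactant is joined in the products. C8-C1 rises to a double bond, and O5-C9 rises to a double bond.

The reactant `CCC[C@:1]1(c2ccccc2)[CH2:8][C:9](=O)[O:5]1` is a lactone with a four-membered ring. Its ring atoms are C1, O5, C9 and C8: O5 links C1 to the carbonyl carbon C9, and the methylene carbon C8 links C9 back to C1. Beside its two ring bonds, C1 carries a phenyl ring and a propyl chain, and it is a stereocentre, drawn with one defined configuration. C8 carries two hydrogens, and C9 carries the carbonyl oxygen.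

One product, `[CH2:8]=[C:1](CCC)c1ccccc1`, is an alkene with its double bond between C1 and C8; the phenyl ring and the propyl chain both stand on C1, C8 is a methylene end, and C1 is no stereocentre here. The other product, `O=[C:9]=[O:5]`, is carbon dioxide, with C9 between O5 and the former carbonyl oxygen and a double bond to each. All three molecules carry no formal charge.

All energies are electronic energies in the gas phase; the geometries come from B3LYP-D3(BJ)/def2-SVP and stay the same at both levels; each reaction energy is taken between the separate, relaxed molecules of the two sides. From B3LYP/def2-SVP to B3LYP-D3(BJ)/def2-SVP this step's reaction energy goes from -11.1 kcal/mol to -7.6 kcal/mol: the reaction energy shifts by +3.5 kcal/mol. For this class (172 counted steps), the median shift is +4.2 kcal/mol and eight of ten fall between +3.4 kcal/mol and +4.8 kcal/mol; this step is among those counted and lies inside that span. For a further step in this class, the estimate of the reaction energy at B3LYP-D3(BJ)/def2-SVP is the value at B3LYP/def2-SVP plus 4.2 kcal/mol, allowing 0.8 kcal/mol, that span's farthest reach from its median; the margin is on the shift between the two levels alone, not on how accurate either level is. For this step the rule yields -11.1 kcal/mol plus 4.2 kcal/mol, that is -6.9 kcal/mol, against -7.6 kcal/mol at B3LYP-D3(BJ)/def2-SVP; the difference, 0.7 kcal/mol, is inside the margin.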